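In `C/[N:3]=[C:4](\C)[O:9][c:6]1cccc(Br)c1>>C[N:3]([C:4](C)=[O:9])[c:6]1cccc(Br)c1`, which bonds have to be made and broken? The step drawn here, read from left to right, is a Chapman rearrangement. C6-N3 forms and C6-O9 breaks, so the ring carbon C6 exchanges its oxygen partner for a nitrogen partner. What is the reactant? You are looking at an imidate: C4 bears a methyl group, a double bond to N3 and a single bond to O9. N3 carries a methyl group of its own, and O9 links C4 to C6 of a six-membered benzene ring. Where is the bromine? It stands on the ring carbon meta to C6. What happens between O9, C4 and N3? O9-C4 rises to a double bond, and C4-N3 drops to a single bond. And the product? It is an amide. N3 now carries three carbons: C4, C6 and the carbon of its methyl group. O9 has C4 as its one partner, and neither molecule bears a formal charge. Every barrier here is an electronic energy at B3LYP-D3(BJ)/def2-SVP; barriers are heights above the reactant at its lowest located minimum; the structures are the gas-phase ones throughout, and a solvent model is laid on them in single-point calculations. For this step a barrier of 39.6 kcal/mol in the gas phase stands beside one of 38.0 kcal/mol in a conductor-like polarizable continuum model of toluene; that makes a shift of -1.6 kcal/mol. Taking the 151 counted steps of the class together, the barrier shifts by a median of -1.1 kcal/mol, in eight of ten steps by -1.9 kcal/mol to -0.6 kcal/mol; this step is one of the counted; it lies within that span. With a further step of the class in view, its barrier in the gas phase less 1.1 kcal/mol stands for the one in the conductor-like model of toluene, in most cases within 0.8 kcal/mol, the farthest that the span runs from its median; what the margin covers is the shift's spread among the counted steps, not a model's error; with 0.8 kcal/mol of margin on 1.1 kcal/mol, eight cases of ten share the sign of the shift, while its size runs from -1.9 kcal/mol to -0.6 kcal/mol. This step's barrier by the rule is 39.6 kcal/mol less 1.1 kcal/mol, which is 38.5 kcal/mol; the barrier computed in the conductor-like model of toluene is 38.0 kcal/mol, so that 0.5 kcal/mol lies between the two, inside the margin; with nothing taken off the gap would be 1.6 kcal/mol.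

How often such an estimate holds was counted on some computed cases of the class; for further cases it may hold less often.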